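Question: for the rearrangement `[H]/[N:3]=[C:2]1\[CH:4]=[C:1]=[N:6][C:5]1=C>>C=[C:5]1[C:1]([CH:4]=[C:2]=[NH:3])=[N:6]1`, how high is the barrier at the level of the geometries, and what do the other levels give for it?

Read the reactant `[H]/[N:3]=[C:2]1\[CH:4]=[C:1]=[N:6][C:5]1=C` as drawn. It is a five-membered ring made of C1, C4, C2, C5 and N6. C2 carries an exocyclic imine nitrogen, N3, which bears a hydrogen. C5 carries an exocyclic methylene group and is bonded to both C2 and N6. C1 sits between C4 and N6 and is drawn with a double bond to each of them. C4 bears one hydrogen.

Now read the product `C=[C:5]1[C:1]([CH:4]=[C:2]=[NH:3])=[N:6]1`. Here C5, C1 and N6 make up a three-membered ring, with the methylene group still on C5. C1 carries a side chain that runs through C4 and C2 to N3. The bookkeeping is then short. C5-C1 forms. C2-C5 breaks, and with it the five-membered ring opens. C4-C1 drops to a single bond, while C2-C4 rises to a double bond. At the saddle point, four of the six labelled atoms form the ring of reacting atoms, and a bond that is drawn alike on both sides, and changes only in its computed order, lies outside that ring.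

The saddle point and the minima on both sides of it were optimised at B3LYP-D3(BJ)/def2-SVP; every other level is a single point on those structures. What remains open is a matter of energy. What does the climb cost, and what does the step give back? What does the dispersion term do to the climb? What does each of the other levels make of both quantities?

As a convention, energies are given in electronic energy at B3LYP-D3(BJ)/def2-SVP in the gas phase, unless something else is named, and a barrier is counted from the minimum at the reactant end of the path. For the climb, the calculation finds a barrier in electronic energy above the minimum at the reactant end of the path at B3LYP-D3(BJ)/def2-SVP in the gas phase that comes to 33.5 kcal/mol. Between the two ends of the path there is a reaction energy in electronic energy between the minima at the two ends of the path at B3LYP-D3(BJ)/def2-SVP in the gas phase that comes to -18.8 kcal/mol.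

Take next the same functional and basis set, now with the dispersion term left out. The single points yield a barrier in electronic energy above the minimum at the reactant end of the path at B3LYP/def2-SVP//B3LYP-D3(BJ)/def2-SVP in the gas phase that comes to 32.9 kcal/mol. As for the term itself, at B3LYP-D3(BJ)/def2-SVP, in electronic energy, the D3(BJ) dispersion term moves the barrier, counted from the minimum at the reactant end of the path, by 0.6 kcal/mol, which counts as about the same. The matching value for the whole step is a reaction energy in electronic energy between the minima at the two ends of the path at B3LYP/def2-SVP//B3LYP-D3(BJ)/def2-SVP in the gas phase that comes to -20.5 kcal/mol.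

The remaining level comes next. On the same structures it gives a barrier in electronic energy above the minimum at the reactant end of the path at ωB97M-V/def2-TZVP//B3LYP-D3(BJ)/def2-SVP in the gas phase that comes to 27.2 kcal/mol. For the whole step it returns a reaction energy in electronic energy between the minima at the two ends of the path at ωB97M-V/def2-TZVP//B3LYP-D3(BJ)/def2-SVP in the gas phase that comes to -23.3 kcal/mol. Set against the level of the geometries, in electronic energy in the gas phase, the change from B3LYP-D3(BJ)/def2-SVP to ωB97M-V/def2-TZVP//B3LYP-D3(BJ)/def2-SVP lowers the barrier, counted from the minimum at the reactant end of the path, by 6.3 kcal/mol.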